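Let us put the reaction on the board and look first at what sits around the reacting atoms. Here it is for the trifluoromethyl member: `COC(=O)C[N+:3](=[CH2:8])[O-:4].FC(F)(F)[CH:6]=[CH2:7]>>COC(=O)C[N:3]1[CH2:8][C@H:6](C(F)(F)F)[CH2:7][O:4]1`.

On the left stands the dipole, `[CH2:8]=[N+:3]([O-:4])CC(=O)OC`, the same in all six members. Its C8 is a methylene end, double-bonded to N3. N3 carries the formal plus charge and O4 the formal minus charge. A methylene group on N3 links it to the ester group, and that whole arm is drawn alike in every member.

The partner is an alkene with two different ends. C7 is a methylene end with two hydrogens, and it is the same in all six partners. C6 has one hydrogen and the group that varies. In the member on the board that group is trifluoromethyl, `C=CC(F)(F)F`. The other partners are `C=COC` with methoxy, `C=CC=O` with formyl, `C=C[Se]C` with methylseleno, `C=C[N+](=O)[O-]` with nitro and `C=CC` with methyl.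

What happens to the bonds is common to all of them. Two bonds form: C8-C6 and O4-C7. C8-N3 drops to a single bond, and C6-C7 drops to a single bond. At the transition state the reacting atoms form a ring of five atoms, and the product keeps a ring of N3, C8, C6, C7 and O4.

The one difference therefore sits directly on a reacting atom, C6. We can sort the groups by the atom that is bonded to C6. In the trifluoromethyl, formyl and methyl groups that atom is carbon: it carries three fluorines in the first, a double-bonded oxygen in the second and three hydrogens in the third. In the methoxy group it is oxygen, in the methylseleno group selenium, and in the nitro group a nitrogen with a formal plus charge.

So we have three questions on the board. How high is the barrier for each group? Which other quantity changes along with it from member to member? And how far have the new bonds come at the saddle point?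

For the heights we need one convention: energies are given in electronic energy at ωB97M-V/def2-TZVP//B3LYP-D3(BJ)/def2-SVP in the gas phase and a barrier is counted from the separated molecules, unless something else is named. The members are compared by their exo transition states, and the endo ones are left out. Now the climb itself. In rising order of the barrier in electronic energy above the separated molecules at ωB97M-V/def2-TZVP//B3LYP-D3(BJ)/def2-SVP in the gas phase: the nitro member, 4.9 kcal/mol; the formyl member, 7.2 kcal/mol, and the trifluoromethyl member, 8.1 kcal/mol, about the same; the methylseleno member, 13.5 kcal/mol, and the methyl member, 13.6 kcal/mol, about the same; the methoxy member, 17.9 kcal/mol. Across the six members that makes a range of 13.0 kcal/mol between the lowest and the highest value of the barrier in electronic energy above the separated molecules at ωB97M-V/def2-TZVP//B3LYP-D3(BJ)/def2-SVP in the gas phase in the series.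

Let us take up the reaction energies, keeping our sorting by the atom on C6. Among the groups bound through carbon, we begin with a reaction energy for the trifluoromethyl member of -38.9 kcal/mol in electronic energy between the separate, relaxed molecules of the two sides at ωB97M-V/def2-TZVP//B3LYP-D3(BJ)/def2-SVP in the gas phase. Beside it we write a reaction energy for the formyl member of -33.9 kcal/mol in electronic energy between the separate, relaxed molecules of the two sides at ωB97M-V/def2-TZVP//B3LYP-D3(BJ)/def2-SVP in the gas phase. The third of these entries is a reaction energy for the methyl member of -35.1 kcal/mol in electronic energy between the separate, relaxed molecules of the two sides at ωB97M-V/def2-TZVP//B3LYP-D3(BJ)/def2-SVP in the gas phase. Through oxygen we have a reaction energy for the methoxy member of -32.9 kcal/mol in electronic energy between the separate, relaxed molecules of the two sides at ωB97M-V/def2-TZVP//B3LYP-D3(BJ)/def2-SVP in the gas phase. Through selenium there is a reaction energy for the methylseleno member of -35.2 kcal/mol in electronic energy between the separate, relaxed molecules of the two sides at ωB97M-V/def2-TZVP//B3LYP-D3(BJ)/def2-SVP in the gas phase. Through nitrogen the calculation has a reaction energy for the nitro member of -37.2 kcal/mol in electronic energy between the separate, relaxed molecules of the two sides at ωB97M-V/def2-TZVP//B3LYP-D3(BJ)/def2-SVP in the gas phase.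

Does the reaction energy go along with the barrier here?

Among the six members, in nine of the twelve pairs that differ in both, the lower barrier in electronic energy above the separated molecules at ωB97M-V/def2-TZVP//B3LYP-D3(BJ)/def2-SVP in the gas phase goes with the lower reaction energy between the separate, relaxed molecules of the two sides, in the other three with the higher; in one further pair the barrier differs though the reaction energy does not.

We turn now to the saddle point itself. For what comes next, the bond orders are of Wiberg's kind, in the IAO basis and the charges are IAO charges, at B3LYP-D3(BJ)/def2-SVP.

How far has each new bond come? Take the methoxy member: C8-C6 has made 45% of its change in bond order at the transition state of the methoxy member, and O4-C7 has made 40% of its change in bond order. Its position on the path is plain as well: the transition state of the methoxy member is central. Now the nitro group on C6: C8-C6 has made 31% of its change in bond order at the transition state of the nitro member, and O4-C7 has made 43% of its change in bond order. For this member, the transition state of the nitro member is early. Two further members deserve a line of their own: at the transition state of the trifluoromethyl member, O4-C7 and C8-C6 are about equally far along, and C8-C6 and O4-C7 are about equally far along at the transition state of the methylseleno member.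

Next we look at one atom across the series, the methylene end of the alkene. At the saddle point the calculation has -0.20 e on C7 at the transition state of the trifluoromethyl member, -0.27 e on C7 at the transition state of the methoxy member and -0.18 e on C7 at the transition state of the formyl member. The other three entries are -0.22 e on C7 at the transition state of the methylseleno member, -0.18 e on C7 at the transition state of the nitro member and -0.23 e on C7 at the transition state of the methyl member.

Does the charge on C7 go along with the barrier here?

Among the six members, in every pair that differs in both, the lower barrier in electronic energy above the separated molecules at ωB97M-V/def2-TZVP//B3LYP-D3(BJ)/def2-SVP in the gas phase goes with the less negative charge on C7 at the transition state; in three further pairs the barrier differs though that charge does not.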